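`C[C@@H:1]1[C:3](=O)[NH:10][CH:5]=[CH:4]1>>C[C:1]1=[C:3]([O-])[NH+:10]=[CH:5][CH2:4]1` is the first reaction. `C[C:13]1=[C:8](O)[N:11]=[C:6](N)NC1>>C[C:13]12CN[C:6]1(N)[N:11]=[C:8]2O` is the second reaction. Which of the two has the higher barrier, the hydrogen shift from carbon to carbon in the lactam ring or the carbon-carbon closure across the amino-hydroxy ring, in electronic energy and in free energy, and how wide is the gap in each?

I take the lactam to begin with. I read its reactant, `C[C@@H:1]1[C:3](=O)[NH:10][CH:5]=[CH:4]1`, atom by atom. The ring has five members. C1 is a saturated carbon. It bears a methyl group and the hydrogen H1, and it is drawn as a stereocentre. C3 is its neighbour in the ring and is the carbonyl carbon. N10 is the next ring atom and bears a hydrogen of its own. Then come C5 and C4, joined by a double bond, and C4 is bonded back to C1. So the carbon that holds the moving hydrogen and the carbon that receives it are neighbours.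

Now I commit to the changes. C1-H1 breaks. C4-H1 forms. One bond breaks and one forms, and the same hydrogen is in both. The rest is a reshuffle of double bonds around the ring. C1-C3 rises to a double bond. C4-C5 drops to a single bond. C5-N10 rises to a double bond. I check the product, `C[C:1]1=[C:3]([O-])[NH+:10]=[CH:5][CH2:4]1`. C4 is a methylene carbon there. C1 keeps its methyl group, has given up its hydrogen, and is a stereocentre no longer. The oxygen on C3 is drawn with a single bond to carbon and a negative charge. N10 keeps its hydrogen and is drawn with a positive charge. The reactant was drawn free of formal charges; the product has two that cancel.

I turn to the second reaction. Its reactant is `C[C:13]1=[C:8](O)[N:11]=[C:6](N)NC1`. The ring has six members. C13 bears a methyl group and is joined to C8 by a double bond. C8 bears a hydroxy group. N11 is the next ring atom and is joined to C6 by a double bond. C6 bears an amino group. An unlabelled ring nitrogen with one hydrogen and an unlabelled methylene group lead from C6 back to C13. C6 and C13 hold opposite positions of the ring.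

Again I commit. C6-C13 forms. It is the one new bond, and no bond breaks in this reaction. C8-C13 drops to a single bond. C8-N11 rises to a double bond. C6-N11 drops to a single bond. The reacting atoms C13, C8, N11 and C6 form a ring of four atoms at the saddle point. The product is `C[C:13]12CN[C:6]1(N)[N:11]=[C:8]2O`. The new bond divides the old ring into two four-membered rings that share one edge. C13 and C6 each carry four single bonds to atoms other than hydrogen. Every hydrogen sits on the atom where it began: on the methyl group, the hydroxy group, the amino group, the ring nitrogen and the methylene group.

I set the two side by side. Each starts from a single ring that holds nitrogen, with an oxygen on a ring carbon and a methyl group on a reacting carbon. In each, double bonds move around the ring while one new single bond is made. They differ in several ways. One ring has five members, the other six. One has a carbonyl group and one ring nitrogen; the other has a hydroxy group, an amino group and two ring nitrogens. One product keeps a single ring and is drawn with two formal charges; the other is bicyclic and uncharged. One moves a hydrogen between neighbouring carbons; the other joins two carbons from opposite ring positions.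

On the moving atoms, in the first reaction a hydrogen is among the atoms whose bonds form or break, in the second reaction none is; both start from one molecule and end as one.

The level is ωB97M-V/def2-TZVP on geometries from B3LYP-D3(BJ)/def2-SVP in the gas phase throughout; each barrier is counted from the minimum at the reactant end of the path. A frequency calculation at B3LYP-D3(BJ)/def2-SVP gives the zero-point and thermal terms; the temperature is 298.15 K. For the first reaction, in kcal/mol: 52.4 in electronic energy, 49.4 with zero-point energy, 49.3 as an enthalpy, 49.3 as a free energy (harmonic, 1 atm), 49.3 as a free energy (low modes after Grimme, 1 M). From electronic energy to free energy, the second reaction's barrier in kcal/mol reads 55.9 (electronic energy), 54.7 (zero-point energy added), 54.1 (enthalpy), 55.6 (free energy, harmonic, 1 atm), 55.3 (free energy, low modes after Grimme, 1 M). From 1 atm to 1 M neither free-energy barrier moves: in each reaction one species becomes one saddle point. Apart from the standard state, the last step moves the first reaction's barrier by about 0.0 and the second's by about -0.2 kcal/mol: the low modes' treatment after Grimme.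

For the hydrogen shift and the cross-ring closure, the calculation finds that adding zero-point energy moves the first reaction's barrier by -3.0 and the second reaction's by -1.2 kcal/mol: the first reaction's step is the lower by 1.8 kcal/mol. Next I count the bonds to hydrogen in each drawn reactant, and the first reaction has seven modes above 2,500 cm-1 in the reactant and six at the saddle point; the second has nine and nine; in both the first count equals the number of bonds to hydrogen atoms. C1-H1 is the bond to hydrogen that breaks, and of the two zero-point steps the modes above 2,500 cm-1 give -4.5 in the first reaction and +0.1 kcal/mol in the second, 4.6 kcal/mol apart, the lower in the first reaction; all other modes together give +1.5 in the first and -1.3 kcal/mol in the second. Hydrogen shift against skeletal closure: the zero-point step is the lower where a hydrogen is among the atoms whose bonds form or break, as in 79 of 100 pairs of this kind. In the first reaction the bond to hydrogen that is being broken has lost its stiff stretch at the saddle point: that motion has become the way over the barrier; half a quantum of a stretch near 3,000 cm-1, some 4 kcal/mol, is no longer there to be paid. The lactam's hydrogen goes from carbon to carbon, and among the 830 reactions from one molecule, where a hydrogen goes from carbon to carbon, the zero-point step has a median of -3.7 and its first and last tenth at -5.2 and -2.7 kcal/mol: the first reaction's, -3.0 kcal/mol, lies between these two tenths. For the cross-ring closure, -1.2 kcal/mol is the second reaction's zero-point step; the 2,894 reactions from one molecule with no hydrogen among the atoms whose bonds form or break, whose changing bonds close a ring of four, have a median of -1.9, with the first tenth at -3.3 and the last at -0.8 kcal/mol: it lies between the two tenths. Back to the opening question on the shift and the closure: the second reaction's barrier is the higher in both: by 3.5 kcal/mol in electronic energy and by 6.0 kcal/mol in free energy (low modes after Grimme, 1 M), a gap wider by 2.5 kcal/mol.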